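The drawing comes before anything else: `N1(C)CC[N:1](CC1)COc1ccc(cc1)-c1cc(on1)-c1ncccc1.[Br:8][CH2:6]C=C>>O(c1ccc(cc1)-c1cc(on1)-c1ccccn1)C[N+:1]1(CCN(C)CC1)[CH2:6]C=C.[Br-:8]`. N1 is a ring nitrogen with three carbon neighbours: two ring methylene groups and an outer methylene group that carries an oxygen, and through that oxygen a benzene ring with the isoxazole and pyridine rings beyond it. C6 is a methylene carbon bonded to Br8 and to the vinyl group. The second nitrogen of the ring bears a methyl group and takes no part in the drawn change. In the product N1 carries four carbons and a positive charge, and Br8 stands alone as bromide. N1-C6 forms and C6-Br8 breaks. What happens here is an SN2 attack on an alkyl halide by a tertiary amine.

How high is the barrier of this step, and what does that one word mean here? Which kind of energy is quoted, and from what zero? A word on the numbers: barriers start from the isolated molecules, as gas-phase electronic energy, where nothing else is named. The neural network potential OrbMol v2 provided both geometries and energies. The calculation gives this step a 25.4 kcal/mol barrier above the separated molecules, in electronic energy. The barrier rests on a single initial conformer.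

What happens on going to free energy? The low modes here are treated after Grimme: each vibration's entropy lies between that of a harmonic oscillator and that of a free rotor, the softer the vibration the closer to the rotor, and zero-point energy and enthalpy stay harmonic. In free energy (298 K, 1 atm, low modes treated after Grimme), the barrier counted from the isolated molecules lies 14.8 kcal/mol above its value in electronic energy. The same saddle point then carries a 40.2 kcal/mol barrier above the separate molecules, in free energy.

Now the zero. The two partners can be counted as separate molecules or as a pair in contact. What does the second choice do? Counting from the two partners' complex instead of the separate molecules adds 3.9 kcal/mol to the electronic barrier. For that pair the calculation gives a 29.3 kcal/mol barrier above the complex of the two partners, in electronic energy. Its counterpart is a 32.1 kcal/mol barrier above the complex of the two partners, in free energy. The potential approximates ωB97M-V/def2-TZVPD.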